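I begin with the bonds to make and break in `CCC(=O)c1cc[n:9]cc1.C[C:7](=[O:1])[O:8][OH:3]>>CCC(=O)c1cc[n+:9]([O-:3])cc1.C[C:7]([OH:1])=[O:8]`. N9-O3 forms. H3-O1 forms. O3-H3 breaks. O3-O8 breaks. The step drawn here, read from left to right, is an oxidation of a pyridine at nitrogen to its N-oxide by a peracid.

I read the drawing atom by atom. The pyridine `CCC(=O)c1cc[n:9]cc1` has a ring of six atoms, with N9 in it. N9 carries no bond to oxygen there. A ketone group stands on the ring carbon across from N9, and none of its bonds is on my list. The peracid `C[C:7](=[O:1])[O:8][OH:3]` has the chain C7, O8, O3, H3, with O1 doubly bonded to C7. So O3 is the atom that moves from O8 to N9. H3 moves from O3 to O1. In `CCC(=O)c1cc[n+:9]([O-:3])cc1`, N9 carries a formal positive charge and O3 a formal negative one. O3 ends with one bond, to N9. In `C[C:7](=[O:8])[OH:1]`, the former H3 stands on O1, and O8 is the doubly bonded oxygen. Both O1 and O8 stay on C7. C7-O1 drops to a single bond. O8-C7 rises to a double bond.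

I fix the terms now: the level is B3LYP-D3(BJ)/def2-SVP in the gas phase and the energies are given in electronic energy, unless something else is named; a barrier is counted from the complex of the two partners. And the bond orders are of Wiberg's kind, in the IAO basis.

N9, O3 and O8 are the atoms to look at now. In the calculation, 26% into the stretch of the path in which the bonds change, the electronic energy at B3LYP-D3(BJ)/def2-SVP in the gas phase stands at 24.3 kcal/mol above the complex of the two partners; N9-O3 is 1.96 Å long (bond order 0.29), H3-O1 is 1.64 Å long (0.14), O3-H3 is 1.00 Å long (0.72), O3-O8 is 1.72 Å long (0.65).

Where does the transition state lie? The transition state lies at 46% of the stretch of the path in which the bonds change. I need its height now. The calculation has a 26.6 kcal/mol barrier at B3LYP-D3(BJ)/def2-SVP in the gas phase, in electronic energy, above the complex of the two partners. Beside it stands a 32.2 kcal/mol barrier at ωB97M-V/def2-TZVP//B3LYP-D3(BJ)/def2-SVP in the gas phase, in electronic energy, above the complex of the two partners.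

How far have the four bonds come at that saddle point? The four forming and breaking bonds have made 30% of their change in bond order at the transition state, on average: by that measure (under 40% early, over 60% late) it is early; where it lies on the way, in per cent of the stretch, is another measure. Which has come further there, O3-O8 or H3-O1? O3-O8 is further along than H3-O1 at the transition state. And O3-O8 against O3-H3? O3-O8 is further along than O3-H3 at the transition state. And N9-O3 against O3-H3? At the transition state, N9-O3 is further along than O3-H3.

I take the path as a whole now. The path runs in one stage. Do the bonds change together or one after the other? Along the path O3-O8 changes before O3-H3. For the new bonds, along the path N9-O3 changes before H3-O1. When have the two breaking bonds made half of their change? O3-O8 has made half of its change by 42% of the stretch of the path in which the bonds change, and O3-H3 has made half of its change by 86% of that stretch.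

The pair O3-H3 and H3-O1 is what I look at now. On the computed path, 100% into the stretch of the path in which the bonds change, the electronic energy at B3LYP-D3(BJ)/def2-SVP in the gas phase stands at 7.4 kcal/mol below the complex of the two partners; N9-O3 is 1.37 Å long (bond order 1.17), H3-O1 is 1.02 Å long (0.67), O3-H3 is 1.53 Å long (0.19), O3-O8 is 2.29 Å long (0.02). From the point at 100% of that stretch the energy has 23.7 kcal/mol yet to fall to the minimum at the product end of the path. The step carries a reaction energy of -31.1 kcal/mol at B3LYP-D3(BJ)/def2-SVP in the gas phase, in electronic energy, between the minima at the two ends of the path.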